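The one bond to be made in `C[C:4](/[CH:2]=[C:7](/c1ccc([N+](=O)[O-])cc1)[CH:6]=[CH2:3])=[C:5]=O>>C[C:4]1=[CH:2][C:7](c2ccc([N+](=O)[O-])cc2)=[CH:6][CH2:3][C:5]1=O` is C5-C3, and no bond has to break. The ketene carbon C5 meets the methylene end C3, and the atoms C5, C4, C2, C7, C6 and C3 make up a ring of six. C5-C4 drops to a single bond, C2-C7 drops to a single bond and C6-C3 drops to a single bond, while C4-C2 and C7-C6 rise to double bonds. The oxygen stays on C5, C3 keeps its two hydrogens, the methyl group stays on C4 and the nitrophenyl group stays on C7.

The step drawn here, read from left to right, is a six-electron ring closure of a dienylketene to a cyclohexa-2,4-dienone.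

The saddle point of this step and the minima on both sides were optimised at B3LYP-D3(BJ)/def2-SVP in the gas phase. How high is the saddle point above the open-chain reactant, and where does the ring product lie? Barriers are counted from the minimum at the reactant end of the path; unless something else is named they are given in electronic energy, in the gas phase, at B3LYP-D3(BJ)/def2-SVP. For this step the calculation arrives at a barrier of 6.4 kcal/mol in electronic energy above the minimum at the reactant end of the path at B3LYP-D3(BJ)/def2-SVP in the gas phase. The step as a whole comes out with a reaction energy of -32.2 kcal/mol in electronic energy between the minima at the two ends of the path at B3LYP-D3(BJ)/def2-SVP in the gas phase.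

Every other level here is a single point on those geometries. How far does each number differ from level to level?

What does B3LYP/def2-SVP give for the same step? The computed climb there is a barrier of 7.0 kcal/mol in electronic energy above the minimum at the reactant end of the path at B3LYP/def2-SVP//B3LYP-D3(BJ)/def2-SVP in the gas phase. For the whole step the calculation has a reaction energy of -32.1 kcal/mol in electronic energy between the minima at the two ends of the path at B3LYP/def2-SVP//B3LYP-D3(BJ)/def2-SVP in the gas phase. Going from B3LYP-D3(BJ)/def2-SVP to B3LYP/def2-SVP//B3LYP-D3(BJ)/def2-SVP, in electronic energy in the gas phase, moves the barrier, counted from the minimum at the reactant end of the path, by 0.6 kcal/mol, which counts as about the same.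

The next name is M-series in both of two levels, so the smaller basis set comes up before the larger one. What does M06-2X/6-31G(d) give? On the same geometries the calculation yields a barrier of 9.1 kcal/mol in electronic energy above the minimum at the reactant end of the path at M06-2X/6-31G(d)//B3LYP-D3(BJ)/def2-SVP in the gas phase. The ring closure as a whole carries a reaction energy of -34.1 kcal/mol in electronic energy between the minima at the two ends of the path at M06-2X/6-31G(d)//B3LYP-D3(BJ)/def2-SVP in the gas phase. Going from B3LYP-D3(BJ)/def2-SVP to M06-2X/6-31G(d)//B3LYP-D3(BJ)/def2-SVP, in electronic energy in the gas phase, raises the barrier, counted from the minimum at the reactant end of the path, by 2.7 kcal/mol.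

And with the basis set of M06-2X/def2-TZVP? Here the climb comes out as a barrier of 10.3 kcal/mol in electronic energy above the minimum at the reactant end of the path at M06-2X/def2-TZVP//B3LYP-D3(BJ)/def2-SVP in the gas phase. Overall the step has a reaction energy of -30.8 kcal/mol in electronic energy between the minima at the two ends of the path at M06-2X/def2-TZVP//B3LYP-D3(BJ)/def2-SVP in the gas phase. Going from B3LYP-D3(BJ)/def2-SVP to M06-2X/def2-TZVP//B3LYP-D3(BJ)/def2-SVP, in electronic energy in the gas phase, raises the barrier, counted from the minimum at the reactant end of the path, by 3.9 kcal/mol.

Two levels remain. What does ωB97X-D/def2-SVP give for the closure of C5-C3? The calculation reaches a barrier of 9.4 kcal/mol in electronic energy above the minimum at the reactant end of the path at ωB97X-D/def2-SVP//B3LYP-D3(BJ)/def2-SVP in the gas phase. The whole step stands at a reaction energy of -35.8 kcal/mol in electronic energy between the minima at the two ends of the path at ωB97X-D/def2-SVP//B3LYP-D3(BJ)/def2-SVP in the gas phase. Going from B3LYP-D3(BJ)/def2-SVP to ωB97X-D/def2-SVP//B3LYP-D3(BJ)/def2-SVP, in electronic energy in the gas phase, raises the barrier, counted from the minimum at the reactant end of the path, by 2.9 kcal/mol.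

What, finally, does ωB97M-V/def2-TZVP give? On those geometries the climb comes to a barrier of 10.1 kcal/mol in electronic energy above the minimum at the reactant end of the path at ωB97M-V/def2-TZVP//B3LYP-D3(BJ)/def2-SVP in the gas phase. For the step as a whole it has a reaction energy of -33.0 kcal/mol in electronic energy between the minima at the two ends of the path at ωB97M-V/def2-TZVP//B3LYP-D3(BJ)/def2-SVP in the gas phase. Going from B3LYP-D3(BJ)/def2-SVP to ωB97M-V/def2-TZVP//B3LYP-D3(BJ)/def2-SVP, in electronic energy in the gas phase, raises the barrier, counted from the minimum at the reactant end of the path, by 3.7 kcal/mol.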